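Start with what sits beside the bond that moves in `c1[c:4](cccc1C(=O)O)-[c:1]1cc[c:6]([n:5]1-[c:8]1[cH:7]c(cc[c:2]1OCc1ccccc1)Cl)[CH3:3]`, case A, where the nitrogen of a pyrrole ring, N5, holds a benzene ring through C8. Around N5-C8 of case A, C2 bears an ether oxygen, C7 bears a hydrogen, C6 bears a methyl group and C1 bears an aryl ring. That ether oxygen leads on to a benzyl group, a chlorine sits on the carbon next to C7, and the aryl ring on C1 is a benzene ring carrying a carboxylic acid, joined through C4.

In `c1[c:15](C)[c:12]([cH:14]cc1)-[n:11]1[c:17]([S:10]Cc2nc(-c3ccc(cc3)C)no2)nc[c:13]1-[c:18]1ccncc1`, case B, the nitrogen N11 of an imidazole ring holds a benzene ring through C12. Around N11-C12 of case B, C13 bears an aryl ring, C17 bears a sulfur substituent, C14 bears a hydrogen and C15 bears a methyl group. The sulfur, S10, runs through a methylene group to an oxadiazole ring that ends in a methyl-substituted benzene ring, and the aryl ring on C13 is a pyridine ring, joined through C18.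

In `[c:19]1([c:22]([cH:21]n2c(nc(n2)NC(=O)CN(C)C)c1-c1cc(C(F)(F)F)ccc1)-[c:23]1[cH:24]cn[n:20]1-[c:27]1ccc(cc1)C#N)[CH3:26]`, case C, the bond C22-C23 joins a pyridine ring, itself fused to a triazole ring, to a pyrazole ring. Of the four atoms beside the axis of case C, C19 bears a methyl group, C21 bears a hydrogen, N20 bears an aryl ring and C24 bears a hydrogen. The aryl ring on N20 is a benzene ring bearing a nitrile, joined through C27, and the fused core also holds a trifluoromethyl-substituted benzene ring and an amide side chain ending in a dimethylamino group.

The step, each time, is a turn about the bond linking two aromatic rings, by way of the flat form. The labels on the drawings mark the atoms that meet on the way across. A neural network potential named OrbMol v2 gave both geometries and energies. Take case A first. Going through the plane brings C6 of case A past C7 and C1 past C2. At the saddle point the twist of one ring against the other of case A comes to 12°; it is about 70° in the form it leaves and about 65° in the form it reaches. Where C6 of case A passes C7, the nearest approach is H3···H7 at 1.84 Å. C1-C4 of case A turns as well on the way.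

Case B next. At the transition state C17 of case B faces C14 and C13 faces C15. The twist about N11-C12 of case B moves from about 80° through 12° at the transition state to about 65°. Where C17 of case B passes C14, S10···H14 closes to 2.34 Å at the saddle point. A turn about S10-C17 of case B comes with the motion, and the group joined through C13-C18 of case B turns as well.

Case C comes last, with its pyrazole ring crossing the pyridine ring. At the saddle point C19 of case C faces C24 and C21 faces N20. The twist about C22-C23 of case C is about 75° in the form it leaves, 1° at the saddle and about 80° in the form it reaches. Where C19 of case C passes C24, H26···H24 closes to 2.02 Å at the saddle. A turn about N20-C27 of case C comes with the motion.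

Those are the shapes on the way across. The potential mimics ωB97M-V/def2-TZVPD. Now the energies: how do the three barriers rank? Barriers count from the starting minimum, in gas-phase electronic energy. The calculation yields a 26.6 kcal/mol barrier for case A and a barrier of 31.7 kcal/mol for case B. Beside them stands a climb of 10.3 kcal/mol to the saddle point for case C. A single starting conformer stands behind each barrier. Set the three side by side. The barriers rise in the order case C, case A, case B. The step of case A ends 1.8 kcal/mol above its start, and the step of case B ends 1.4 kcal/mol above its start. End minus start of case C comes to 0.5 kcal/mol, and the two count as level. A single way over the top was located per molecule, and more may exist. Keep the three frames in view when you read this order. These molecules differ in more than the groups next to the axis.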